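The forecaster saw the structures of the step, the bonds that change, the level and the medium, and it saw no energy, no length and no charge from the calculation. The drawing was this: `[CH:4]#[N+:6][CH2-:8].C[C:9]#[C:2]c1cccc(Cl)c1>>C[C:9]1=[C:2](c2cccc(Cl)c2)[CH2:8][N:6]=[CH:4]1`. The step drawn here, read from left to right, is a 1,3-dipolar cycloaddition of a nitrile ylide to an alkyne. Partner A is `[CH:4]#[N+:6][CH2-:8]`, which bears C4, N6 and C8, and partner B is `C[C:9]#[C:2]c1cccc(Cl)c1`, which bears C2 and C9.

Read the drawing atom by atom. In partner A, C4 carries one hydrogen and a triple bond to N6, N6 carries the formal positive charge, and C8 at the far end is a methylene carbon with the formal negative charge. In partner B, C9 carries a methyl group and C2 carries a meta-chlorophenyl group, with a triple bond between these two carbons. Two bonds form: C4-C9 at one end and C8-C2 at the other. The drawing has C9-C2 and C4-N6 triple on the left and double on the right. The product is a five-membered ring of four carbons and one nitrogen, `CC1=C(c2cccc(Cl)c2)CN=C1`, with the methyl group and the aryl group on neighbouring ring carbons.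

The forecaster reasoned that the negative charge of partner A would sit mainly on the methylene carbon C8. The forecaster thought that partner A would act as a strong nucleophile through its filled orbital. It expected the alkyne to be a poor acceptor, with only a methyl group and an aryl group to help it. The forecaster concluded that the barrier from the complex would reflect this lack of activation. The forecaster argued that the aryl group could stabilise negative character on C2. It expected C4-C9 to be the shorter forming bond at the transition state and C8-C2 to stay the longer one. The forecaster reasoned that swapping pi bonds for new single bonds should release a lot of energy. It expected an early transition state from that, with both forming bonds still long.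

Now to the calculation. The setting, unless another is named: free energy (low modes after Grimme, 1 M), ωB97M-V/def2-TZVP//B3LYP-D3(BJ)/def2-SVP, the gas phase, with a barrier measured from the complex of the two partners. Two checks on the medium come ahead of the main figure. The barrier, counted from the separated molecules, rises by 1.4 kcal/mol on the way from the gas phase into the SMD (solvation model based on density) continuum model of toluene, at B3LYP-D3(BJ)/def2-SVP, in electronic energy. The barrier, counted from the separated molecules, rises by 2.1 kcal/mol on the way from the gas phase into the SMD (solvation model based on density) continuum model of acetonitrile, at B3LYP-D3(BJ)/def2-SVP, in electronic energy.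

How high, then, is the climb? On the geometries optimised at B3LYP-D3(BJ)/def2-SVP, the saddle point's and those of the minima on both sides, the barrier in free energy (low modes after Grimme, 1 M) above the complex of the two partners in the gas phase comes to 14.8 kcal/mol at B3LYP-D3(BJ)/def2-SVP, 15.2 kcal/mol at B3LYP-D3(BJ)/def2-TZVP, 15.6 kcal/mol at M06-2X/6-311+G(d,p), 13.4 kcal/mol at PBE0-D3(BJ)/def2-SVP and 16.1 kcal/mol at ωB97M-V/def2-TZVP. The blind forecast of 19.0 kcal/mol for the barrier in free energy (low modes after Grimme, 1 M) above the complex of the two partners at ωB97M-V/def2-TZVP//B3LYP-D3(BJ)/def2-SVP in the gas phase lies 2.9 kcal/mol over the calculated value.

The far end of the path comes next. Over the whole step there is a reaction energy that comes to -80.5 kcal/mol between the minima at the two ends of the path, in free energy (low modes after Grimme, 1 M) at ωB97M-V/def2-TZVP//B3LYP-D3(BJ)/def2-SVP in the gas phase.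

Then the structure at the top of the climb. It is a true saddle point with a single imaginary frequency of 399i cm-1, and the path has a single stage. Take the new bond at C9: the optimised structures have C4-C9 measuring 1.47 Å at the product end of the path and C4-C9 measuring 2.34 Å at the transition state. The forecast of 2.30 Å for C4-C9 is 0.04 Å shorter than the calculated value and counts as a hit. The new bond at C8 comes out with C8-C2 measuring 1.51 Å at the product end of the path and C8-C2 measuring 2.53 Å at the transition state. The forecast of 2.55 Å for C8-C2 is 0.02 Å longer than the calculated value and counts as a hit.

What remains is how the electrons and the atoms stand at that point. By bond order is meant the Wiberg bond order in the IAO basis, by charge the IAO charge, at B3LYP-D3(BJ)/def2-SVP. Partner A has given up 0.14 e of charge at the transition state, and partner B has taken up 0.14 e of charge at the transition state. One end of partner A shows -0.22 e on C4 at the reactant end of the path and -0.11 e on C4 at the transition state. The other end shows -0.27 e on C8 at the reactant end of the path and -0.21 e on C8 at the transition state. As for the motion at the saddle point, C4-C9 makes up 60% of the stretching of the two forming bonds in the imaginary mode, and C8-C2 makes up 40% of the stretching of the two forming bonds in the imaginary mode.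

How far have the two bonds come? The optimised structure has a C4-C9 bond order of 0.25 at the transition state and a C8-C2 bond order of 0.18. C4-C9 stands at 23% of its change in bond order, and C8-C2 stands at 18% of its change in bond order. At the transition state, C4-C9 and C8-C2 are about equally far along, with a synchronicity of 0.88 at the transition state. The two forming bonds have made 20% of their change in bond order on average at the transition state. The blind forecast that the transition state would be early holds: the saddle point is early.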